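`O=[c:5]1[o:2][n:1][c:3](-[c:6]2ccc(-c3ccc(F)cc3)nc2)[o:7]1`

A: The reactant carries a five-membered ring with a carbonyl group in it. The carbonyl carbon is C5, and it is bonded to O2 and O7. O2 is bonded to N1, N1 and O7 are both bonded to C3, and C3 bears a pyridine ring through C6. That pyridine ring carries a fluorophenyl group.

B: And what stands on the two sides of the arrow?

A: As drawn: `O=[c:5]1[o:2][n:1][c:3](-[c:6]2ccc(-c3ccc(F)cc3)nc2)[o:7]1>>O=[C:5]=[O:2].Fc1ccc(-c2cc[c:6]([N:1]=[C:3]=[O:7])cn2)cc1`. As drawn, from left to right, this step is a loss of carbon dioxide from a dioxazolone to an isocyanate (the Lossen type).

B: Which bonds change?

A: C6-N1 forms, while C6-C3, N1-O2 and C5-O7 break. C5 ends up with O2 in carbon dioxide, and C6, N1, C3 and O7 end up in the isocyanate.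

B: What would one expect from the structures alone?

A: The forecaster reasoned that N1-O2 would be the weakest link and would stretch first. The forecaster argued that the aryl shift from C3 to N1 would need an electron-poor nitrogen, so that shift should lag behind the ring opening.

B: And the overall shape?

A: The forecaster pictured one saddle with a path in two stages around it. It expected the migration to run downhill behind that saddle with no further barrier. The forecaster expected a transition state roughly midway between the intact ring and the separated fragments.

B: And the height of the barrier?

A: The forecaster argued that the first bond to break should be weak. It reasoned that losing the delocalization of the ring and bending the carbonyl toward linearity should cost energy. It reasoned that rings of this kind should need heating to decompose.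

B: Then we follow the path. Energies are given in electronic energy at B3LYP-D3(BJ)/def2-SVP in the gas phase, unless something else is named, and a barrier is counted from the minimum at the reactant end of the path. The bond orders are of Wiberg's kind, in the IAO basis.

A: Watch C5-O7 and N1-O2 here: 24% into the stretch of the path in which the bonds change, the electronic energy at B3LYP-D3(BJ)/def2-SVP in the gas phase stands at 37.0 kcal/mol above the minimum at the reactant end of the path; C6-N1 is 2.26 Å long (bond order 0.07), C6-C3 is 1.51 Å long (0.93), N1-O2 is 1.75 Å long (0.62), C5-O7 is 1.91 Å long (0.40).

B: Where does the transition state lie?

A: The transition state lies at 35% of the stretch of the path in which the bonds change. The blind forecast that the transition state would be central holds: the four forming and breaking bonds have made 45% of their change in bond order at the transition state, on average: by that measure (under 40% early, over 60% late) it is central; where it lies on the way, in per cent of the stretch, is another measure.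

B: How high does the saddle stand?

A: The calculation arrives at a barrier in electronic energy above the minimum at the reactant end of the path at ωB97M-V/def2-TZVP//B3LYP-D3(BJ)/def2-SVP in the gas phase that comes to 44.4 kcal/mol. Beside it stands a barrier in electronic energy above the minimum at the reactant end of the path at B3LYP-D3(BJ)/def2-SVP in the gas phase that comes to 41.7 kcal/mol. The blind forecast of 32.0 kcal/mol for the barrier in electronic energy above the minimum at the reactant end of the path at B3LYP-D3(BJ)/def2-SVP in the gas phase came out 9.7 kcal/mol too low.

B: Do the bonds change together or one after the other?

A: The blind forecast that N1-O2 would change before C6-C3 along the path holds: along the path C6-C3 lags behind N1-O2. Bond by bond, C5-O7 is half changed at 19% of the stretch of the path in which the bonds change, and N1-O2 is half changed at 29% of that stretch. The forecaster's guess that N1-O2 would stretch first does not hold: C5-O7 runs ahead of it. For C6, C6-N1 is half changed at 60% of that stretch, and C6-C3 is half changed at 62% of that stretch.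

B: And the shape of the path?

A: The blind forecast that the path would run in two stages does not hold: the path has a single stage.

B: What do C6-N1 and C6-C3 show further on?

A: 76% into the stretch of the path in which the bonds change, the electronic energy at B3LYP-D3(BJ)/def2-SVP in the gas phase stands at 5.6 kcal/mol above the minimum at the reactant end of the path; C6-N1 is 1.57 Å long (bond order 0.78), C6-C3 is 1.77 Å long (0.30), N1-O2 is 2.54 Å long (0.00), C5-O7 is 2.48 Å long (0.02). The point at 76% of that stretch is not the path's end: its energy stands 51.7 kcal/mol above the minimum at the product end of the path. The whole path gives a reaction energy in electronic energy between the minima at the two ends of the path at B3LYP-D3(BJ)/def2-SVP in the gas phase that comes to -46.1 kcal/mol.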